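Groups at the reacting atoms, as drawn in `N#C[C:9]#[C:7]C#N.C[BH:8]C>>C[B:8](C)/[C:9](C#N)=[CH:7]/C#N`: one cyano group on each of C9 and C7, and two methyl groups plus H8 on B8. As drawn, from left to right, this step is a hydroboration of an alkyne by a free monomeric borane, boron and hydrogen adding to one side over four centres. The alkyne `N#C[C:9]#[C:7]C#N` is dicyanoacetylene, symmetric as drawn, so either alkyne carbon can take the boron, and the labels give it to C9. The partner `C[BH:8]C` is dimethylborane: B8 has three bonds, and H8 is its one hydrogen. Two bonds form, C9-B8 and C7-H8, and one breaks, B8-H8. C9-C7 goes from a triple bond to a double bond. New in the product `C[B:8](C)/[C:9](C#N)=[CH:7]/C#N`: C9 now bears the dimethylboryl group beside its cyano group, and C7 bears the former H8 beside its own. The geometries come from B3LYP-D3(BJ)/def2-SVP; the barriers, electronic energies in the gas phase, count from the separated molecules. This step's barrier reads 15.4 kcal/mol at B3LYP/def2-SVP and 9.0 kcal/mol at B3LYP-D3(BJ)/def2-SVP, a move by -6.4 kcal/mol. That move has a median of -6.1 kcal/mol in its class (67 steps computed alike) and runs from -8.1 kcal/mol to -5.0 kcal/mol in eight of ten: this step lies inside that span. For a next step computed alike expect the barrier at B3LYP-D3(BJ)/def2-SVP within 2.0 kcal/mol of its barrier at B3LYP/def2-SVP plus the class's median: eight of ten or more of the counted steps lay inside. If nothing is added, this step's barrier at B3LYP/def2-SVP is 6.4 kcal/mol off the one at B3LYP-D3(BJ)/def2-SVP; the sum with the median, 9.3 kcal/mol, is 0.3 kcal/mol off, within the allowance. This step belongs to the 67 steps counted.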